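One bond has to be made and one has to be broken in `C/[CH:6]=[N:8]\[C:7](N)(O)[OH:1]>>C[CH:6](/[N:8]=[C:7](\N)O)[OH:1]`. C6-O1 forms. C7-O1 breaks. By its class are meant the steps of two public data sets, computed anew, that share its pattern of bonds formed, broken and changed in order between the same elements. The reactant is an open-chain imine, and its carbon-nitrogen double bond joins C6 to N8. C6 is the imine carbon and bears a methyl group and one hydrogen. N8 bears no hydrogen, and its single bond leads to C7. C7 is a saturated carbon with four bonds to heteroatoms: one to N8, one to the nitrogen of an amino group, one to the hydroxyl oxygen O1, and one to the oxygen of another hydroxyl group. Neither species carries a formal charge, and the two are isomers. C6 and C7 are both neighbours of N8, so the oxygen O1 passes from one neighbour of N8 to the other, and it keeps its hydrogen throughout. In the same step, C6-N8 drops to a single bond and C7-N8 rises to a double bond. The methyl group, the amino group and the other hydroxyl group stay on the carbons that bear them in the reactant. At the saddle point the reacting atoms O1, C6, N8 and C7 form a ring of four atoms. New in the product are the C6-O1 bond and the double bond C7-N8. C6 now bears a hydroxyl group, and C7 now bears the amino group, one hydroxyl group and the double bond to N8. Both barriers are electronic energies in the gas phase, counted from the minimum at the reactant end of the path, on geometries from B3LYP-D3(BJ)/def2-SVP. 63.8 kcal/mol at M06-2X/def2-TZVP, 60.0 kcal/mol at ωB97M-V/def2-TZVP: this step's barrier moves by -3.8 kcal/mol between the two. Its class, 72 steps computed alike, has a median of -3.7 kcal/mol for that change, with eight of ten from -4.5 kcal/mol to -2.5 kcal/mol: this step lies inside that span. For a next step of this class computed alike: add the class's median to the barrier at M06-2X/def2-TZVP and allow for 1.2 kcal/mol: in eight of ten or more of these steps the sum lay that near the barrier at ωB97M-V/def2-TZVP. This step's own sum, 60.1 kcal/mol, misses its barrier at ωB97M-V/def2-TZVP by 0.1 kcal/mol: within the allowance; without the median added the miss is 3.8 kcal/mol; this step is itself among the 72 steps counted.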